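`O=C[C:6]([CH:9]=[CH2:8])=[CH2:1].Fc1cccc(C[CH:2]=[O:5])c1`

The ring in which the bonds change at the exo transition state holds six atoms, C1, C6, C9, C8, O5 and C2, and they come from the two molecules of `O=C[C:6]([CH:9]=[CH2:8])=[CH2:1].Fc1cccc(C[CH:2]=[O:5])c1>>O=C[C:6]1=[CH:9][CH2:8][O:5][C@H:2](Cc2cccc(F)c2)[CH2:1]1`. As drawn, from left to right, this step is a hetero-Diels-Alder reaction of a diene with a heterodienophile. In the diene `[CH2:8]=[CH:9][C:6](=[CH2:1])C=O`, C6 carries the formyl group, a double bond to the methylene end C1 and a single bond to C9, and C9 is doubly bonded to the methylene end C8. In the heterodienophile `[O:5]=[CH:2]Cc1cccc(F)c1`, C2 and O5 make up the aldehyde group, and C2 also carries the fluorinated benzyl group. Reading the drawn structures across the arrow, C1-C2 forms and C8-O5 forms. C1-C6 drops to a single bond, C9-C8 drops to a single bond and C2-O5 drops to a single bond, while C6-C9 rises to a double bond. In the product `O=C[C:6]1=[CH:9][CH2:8][O:5][C@H:2](Cc2cccc(F)c2)[CH2:1]1`, the formyl group remains on C6 and the benzyl group remains on C2.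

The saddle point and the minima on both sides were optimised at B3LYP-D3(BJ)/def2-SVP in the gas phase. The other two levels discussed here, B3LYP/def2-SVP and M06-2X/def2-TZVP, are single points on those geometries. How high is the barrier to closing this ring at each of the three levels? How far does the number differ from one level to the next, and what reaction energy does each level assign to the step? The discussion is confined to this one saddle point and these three levels.

Here the level is B3LYP-D3(BJ)/def2-SVP in the gas phase, energies are told in electronic energy and a barrier is measured from the separated molecules, save where something else is named. The shifts come ahead of the barriers themselves. Within one basis set, from B3LYP-D3(BJ)/def2-SVP to B3LYP/def2-SVP//B3LYP-D3(BJ)/def2-SVP the barrier, counted from the separated molecules, rises by 9.4 kcal/mol; both barriers are in electronic energy in the gas phase. With a change of both functional and basis set, from B3LYP-D3(BJ)/def2-SVP to M06-2X/def2-TZVP//B3LYP-D3(BJ)/def2-SVP the barrier, counted from the separated molecules, rises by 6.5 kcal/mol; both barriers are in electronic energy in the gas phase.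

The barriers themselves take the same order. The level of the geometries yields a barrier of 17.2 kcal/mol at B3LYP-D3(BJ)/def2-SVP in the gas phase, in electronic energy, above the separated molecules. The single point within that basis set yields a barrier of 26.6 kcal/mol at B3LYP/def2-SVP//B3LYP-D3(BJ)/def2-SVP in the gas phase, in electronic energy, above the separated molecules. The remaining single point gives the step a barrier of 23.7 kcal/mol at M06-2X/def2-TZVP//B3LYP-D3(BJ)/def2-SVP in the gas phase, in electronic energy, above the separated molecules.

The two ends of the step remain to be compared, again in the same order of levels. The level of the geometries assigns the step a -32.7 kcal/mol reaction energy at B3LYP-D3(BJ)/def2-SVP in the gas phase, in electronic energy, between the separate, relaxed molecules of the two sides. The single point within that basis set assigns it a -26.7 kcal/mol reaction energy at B3LYP/def2-SVP//B3LYP-D3(BJ)/def2-SVP in the gas phase, in electronic energy, between the separate, relaxed molecules of the two sides. The remaining single point comes to a -33.3 kcal/mol reaction energy at M06-2X/def2-TZVP//B3LYP-D3(BJ)/def2-SVP in the gas phase, in electronic energy, between the separate, relaxed molecules of the two sides.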